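Six reacting atoms form the ring at the transition state of this step: `CO[C:4]([CH:7]=[CH2:9])=[CH2:5].CC[C:6]#[C:3]C(=O)C(F)(F)F>>CC[C:6]1=[C:3](C(=O)C(F)(F)F)[CH2:9][CH:7]=[C:4](OC)[CH2:5]1`. Going round it, the ring passes through C3, C9, C7, C4, C5 and C6.

C4 carries the methoxy group, C3 the trifluoromethyl ketone group and C6 the ethyl group. C9-C3 forms and C5-C6 forms, so two new bonds tie the two molecules into one ring. C7-C4 rises to a double bond. C9-C7 drops to a single bond, and so does C4-C5. C3-C6 is drawn triple on the left and double on the right.

The step drawn here, read from left to right, is a Diels-Alder reaction with an alkyne as the dienophile. Turning an acyl group about its bond to the alkyne carbon can give more than one saddle point, and only one of them is given here, so its barrier is not shown to be the lowest; a check of eight reactions of amide, aldehyde, trifluoromethyl ketone and diester alkynes (b3lyp-d3bj with def2-svp, up to five starts each) found two to four, the two lowest about the same in height on six, close on two.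

Three questions stay open. How high is the barrier of this saddle point? How does that number move from one kind of energy to the next? And from where is it counted?

A height needs a convention: unless the sentence names something else, read every energy as electronic energy at ωB97M-V/def2-TZVP on geometries from B3LYP-D3(BJ)/def2-SVP in the gas phase and every barrier as measured from the separated molecules. On that footing the saddle point carries a 17.9 kcal/mol barrier at ωB97M-V/def2-TZVP//B3LYP-D3(BJ)/def2-SVP in the gas phase, in electronic energy, above the separated molecules.

Does zero-point energy change that figure? Once the vibrational ground level of each structure enters, the saddle point carries a 19.0 kcal/mol barrier at ωB97M-V/def2-TZVP//B3LYP-D3(BJ)/def2-SVP in the gas phase, in electronic energy with zero-point energy, above the separated molecules.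

What is the enthalpy of activation? It is the heat taken up at constant pressure on reaching the saddle point. For this step the calculation arrives at an 18.5 kcal/mol barrier at ωB97M-V/def2-TZVP//B3LYP-D3(BJ)/def2-SVP in the gas phase, in enthalpy, above the separated molecules.

What happens once free energy enters? The harmonic treatment yields a 33.0 kcal/mol barrier at ωB97M-V/def2-TZVP//B3LYP-D3(BJ)/def2-SVP in the gas phase, in free energy (harmonic, 1 atm), above the separated molecules. With the low modes treated apart, the same saddle point has a 33.5 kcal/mol barrier at ωB97M-V/def2-TZVP//B3LYP-D3(BJ)/def2-SVP in the gas phase, in free energy (low modes after Grimme, 1 atm), above the separated molecules. The standard state is the next choice, and the molar one brings a 31.1 kcal/mol barrier at ωB97M-V/def2-TZVP//B3LYP-D3(BJ)/def2-SVP in the gas phase, in free energy (harmonic, 1 M), above the separated molecules and a 31.6 kcal/mol barrier at ωB97M-V/def2-TZVP//B3LYP-D3(BJ)/def2-SVP in the gas phase, in free energy (low modes after Grimme, 1 M), above the separated molecules.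

Until now every count has begun at the separated molecules. Where else can it begin? The two partners also meet in a complex at the reactant end of the path. From that complex, the electronic count stands at an 18.1 kcal/mol barrier at ωB97M-V/def2-TZVP//B3LYP-D3(BJ)/def2-SVP in the gas phase, in electronic energy, above the complex of the two partners. In free energy with the low-mode treatment, the same zero gives a 20.3 kcal/mol barrier at ωB97M-V/def2-TZVP//B3LYP-D3(BJ)/def2-SVP in the gas phase, in free energy (low modes after Grimme, 1 atm), above the complex of the two partners.

Where does the step lead? The path ends with a -63.3 kcal/mol reaction energy at B3LYP-D3(BJ)/def2-SVP in the gas phase, in electronic energy, between the minima at the two ends of the path. The calculation finds a -63.1 kcal/mol reaction energy at ωB97M-V/def2-TZVP//B3LYP-D3(BJ)/def2-SVP in the gas phase, in electronic energy, between the minima at the two ends of the path.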